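Hydrogen member: `[CH2:2]=[N+:1]=[N-:9].CC(C)[C:3]#[CH:7]>>CC(C)[C:3]1=[CH:7][N:9]=[N:1][CH2:2]1`. Acetyl member: `CC(=O)[CH:2]=[N+:1]=[N-:9].CC(C)[C:3]#[CH:7]>>CC(=O)[C@@H:2]1[N:1]=[N:9][CH:7]=[C:3]1C(C)C`. The two reactions shown share their class: either one, taken from left to right as drawn, is a 1,3-dipolar cycloaddition of a diazo compound to an alkyne.

The alkyne partner is the same in the hydrogen member and the acetyl member: a terminal alkyne, with its hydrogen on C7 and an isopropyl group on C3. The diazo unit is shared too, the chain C2, N1, N9, with a formal plus charge on N1 and a formal minus charge on N9. The left-hand side of each reaction has these two separate molecules, the diazo compound and the alkyne. The right-hand side has one molecule with a five-membered ring, running C2, C3, C7, N9, N1 and back to C2. Two bonds are new there: C2-C3 and N9-C7. C2-N1 drops to a single bond and C3-C7 drops to a double bond, with no link between two atoms gone. The formal charges on N1 and N9 are gone as well. The one group that is changed stands on C2: a hydrogen in the hydrogen member, an acetyl group, joined through its carbonyl carbon, in the acetyl member. On each side it sits directly on C2, an atom whose bonds change: the diazo carbon on the left, the ring carbon bonded to C3 and N1 on the right.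

The same structures, those optimised in the gas phase, are used in both media; reaction energies are ranked with their signs, the more negative being the lower, and not ranked at 1.0 kcal/mol or less apart; both reaction energies are defined alike: the difference between the separate, relaxed molecules of the two sides, with the left-hand side subtracted; the four reaction energies are electronic energies, computed at B3LYP-D3(BJ)/def2-SVP. In the gas phase the reaction energy of the hydrogen member is -54.2 kcal/mol and that of the acetyl member -48.1 kcal/mol; the two differ by 6.1 kcal/mol, with the hydrogen member the lower. The reaction energies in a conductor-like polarizable continuum model of acetonitrile are -56.3 kcal/mol (the hydrogen member) and -47.3 kcal/mol (the acetyl member); the two differ by 9.0 kcal/mol, with the hydrogen member the lower. Run the acetyl member's reaction forwards and the hydrogen member's backwards, on paper: the energy of that exchange is the acetyl member's reaction energy less the hydrogen member's. As the medium changes, the hydrogen member's reaction energy shifts by -2.1 kcal/mol, the acetyl member's by +0.8 kcal/mol; with its sign, the difference is +6.1 kcal/mol before and +9.0 kcal/mol after the change, 2.9 kcal/mol apart. In this class, where 329 pairs of 315 reactions are counted, 0.6 kcal/mol is the median size of a difference's change, 1.0 kcal/mol that of a reaction energy's shift; in eight pairs out of ten the change is 1.6 kcal/mol or less; a lower member can be named in the gas phase in 261 pairs: in the conductor-like model of acetonitrile the same member is lower in 227, the other in none, and the call is too close in 34; that count includes this pair. If a further pair from the class is to be judged, take the difference as it stands in the gas phase and use that value in the conductor-like model of acetonitrile: eight pairs out of ten stay within 1.6 kcal/mol; in 227 of the 261 ranked pairs the lower member stays the same; the 0.6 kcal/mol of a difference compares with 1.0 kcal/mol for a reaction energy on its own: larger, though not double; the 1.6 kcal/mol reflects how the differences scatter, not how accurate the continuum model is. In this pair the difference changes by 2.9 kcal/mol, outside the rule's 1.6 kcal/mol; and the hydrogen member keeps the lower reaction energy from the gas phase to the conductor-like model of acetonitrile.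

How often such an estimate holds was counted on some computed cases of the class; for further cases it may hold less often.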